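Trust the drawing first, and only the drawing: `c1coc(/[C:5](=[CH:2]\CCC[CH:3]=[CH2:9])[CH:8]=[CH2:6])c1>>c1coc([C:5]2=[CH:8][CH2:6][CH2:9][C@H:3]3CCC[C@@H:2]32)c1`. C5 carries a furan ring and sits between two unsaturated neighbours: it is double-bonded to C2 and singly bonded to C8, and C8 is double-bonded to the terminal carbon C6. C2 carries a chain of three methylene groups. That chain ends at C3, which is double-bonded to the terminal carbon C9, and hydrogen fills the remaining valences of C3 and C9.

As drawn, from left to right, this step is an intramolecular Diels-Alder reaction.

Two bonds form as drawn, C2-C3 and C6-C9. C5-C8 rises to a double bond, C2-C5 drops to a single bond, C8-C6 drops to a single bond, and C3-C9 drops to a single bond. The product as drawn is a six-membered ring fused to a five-membered ring, with the furan ring attached to the six-membered ring and the three methylene groups all in the five-membered ring.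

A drawing is silent on heights and distances, so the calculation has to speak. For what comes next, the level is B3LYP-D3(BJ)/def2-SVP in the gas phase, the energies are given in electronic energy and a barrier is counted from the minimum at the reactant end of the path, unless something else is named. The bond orders are of Wiberg's kind, in the IAO basis.

Now walk the path from the reactant end, with an eye on C2, C3, C6 and C9. The path runs in one stage. Where, then, does the transition state lie? The transition state lies at 47% of the stretch of the path in which the bonds change. How far have the forming bonds C2-C3 and C6-C9 come there, by their bond orders? Early or late is judged here by the bond orders: on average the two forming bonds have come 35% of their way at the transition state (early under 40%, late over 60%), which makes it early; the place on the way, in per cent of the stretch, is a second measure.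

And the height of that saddle point, which no drawing can supply? The calculation gives a 21.0 kcal/mol barrier above the minimum at the reactant end of the path, in electronic energy at B3LYP-D3(BJ)/def2-SVP in the gas phase. Beside it stands a 26.4 kcal/mol barrier above the minimum at the reactant end of the path, in electronic energy at ωB97M-V/def2-TZVP//B3LYP-D3(BJ)/def2-SVP in the gas phase. At the saddle point the ring fusion is trans.

A height names no atoms. The distances come next. What separates C2 from C3, and C6 from C9, on this part of the path? At 51% of the stretch of the path in which the bonds change, the electronic energy at B3LYP-D3(BJ)/def2-SVP in the gas phase is 20.7 kcal/mol above the minimum at the reactant end of the path, with C2-C3 at 2.15 Å (bond order 0.42), C6-C9 at 2.26 Å (0.41). Then C2-C3 and C6-C9 once more: what do they show further along the path? At 97% of that stretch the energy is -21.4 kcal/mol, with C2-C3 at 1.65 Å (bond order 0.92), C6-C9 at 1.70 Å (0.95).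

From the point at 97% of that stretch the energy has 15.3 kcal/mol yet to fall to the minimum at the product end of the path. The step has a -36.7 kcal/mol reaction energy between the minima at the two ends of the path, in electronic energy at B3LYP-D3(BJ)/def2-SVP in the gas phase.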